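How high is the barrier of the step `[CH2:7]=[O+:9][O-:1].c1ccc(C[CH:2]=[CH2:5])cc1>>c1ccc(C[C@@H:2]2[CH2:7][O:9][O:1][CH2:5]2)cc1`, and what does its transition state look like?

The forecaster could see the structures, the bonds that were to change, the level, the medium and what was asked, but it could see no number of the calculation. The step drawn here, read from left to right, is a 1,3-dipolar cycloaddition of a carbonyl oxide to an alkene. Partner A is `[CH2:7]=[O+:9][O-:1]`, which bears O1, C7 and O9, and partner B is `[CH2:5]=[CH:2]Cc1ccccc1`, which bears C2 and C5. C7 is the methylene carbon of partner A, O9 its middle oxygen and O1 its terminal oxygen. C2 is the inner alkene carbon of partner B and carries the benzyl group, and C5 is the terminal methylene carbon. Two bonds form, C7-C2 and O1-C5. C7-O9 drops to a single bond, and C2-C5 drops to a single bond. The drawn product is a five-membered ring holding two adjacent oxygen atoms, with the benzyl group on one ring carbon.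

The forecaster pictured the dipole as highly reactive, with an electrophilic carbon at C7 and a nucleophilic oxygen at O1. It reasoned that the benzyl group on C2 was a weak donor and that C5 gained a little electron density from it. The forecaster concluded that O1 should lead at C5 while the bond to the more substituted C2 should lag. The forecaster expected O1-C5 to be the shorter forming bond and C7-C2 to be clearly longer. The forecaster argued that the electronic barrier should be very small because the reaction should be strongly exothermic. It expected the free-energy cost to come chiefly from the loss of translational and rotational freedom as two molecules combined. The forecaster concluded from these two contributions what the barrier should be. The forecaster reasoned that the transition state should be early because the reaction should run strongly downhill and the forming bonds should still be long.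

Now the answer, beginning with the barrier. Energies are given in free energy (harmonic, 1 M) at ωB97M-V/def2-TZVP//B3LYP-D3(BJ)/def2-SVP in the gas phase, unless something else is named, and a barrier is counted from the separated molecules. The step has a 10.1 kcal/mol barrier in free energy (harmonic, 1 M) above the separated molecules at ωB97M-V/def2-TZVP//B3LYP-D3(BJ)/def2-SVP in the gas phase; the blind forecast of 16.0 kcal/mol for the barrier in free energy (harmonic, 1 M) above the separated molecules at ωB97M-V/def2-TZVP//B3LYP-D3(BJ)/def2-SVP in the gas phase came out 5.9 kcal/mol too high. From end to end, the calculation gives a -54.5 kcal/mol reaction energy in free energy (harmonic, 1 M) between the separate, relaxed molecules of the two sides at ωB97M-V/def2-TZVP//B3LYP-D3(BJ)/def2-SVP in the gas phase.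

The next question is what the partners pay on the way up. On distortion, the electronic distortion energy of partner A at B3LYP-D3(BJ)/def2-SVP in the gas phase, 3.4 kcal/mol, is larger than that of partner B, 2.1 kcal/mol. Set beside these costs stands an electronic interaction energy of -10.0 kcal/mol between the two distorted partners at the transition state at B3LYP-D3(BJ)/def2-SVP in the gas phase.

Then comes the geometry. The optimised structure has C7-C2 at 2.44 Å at the transition state; the forecast of 2.35 Å for C7-C2 came out 0.09 Å too short, which counts as a hit. For the oxygen end, the same geometry has O1-C5 at 2.41 Å; the forecast of 2.05 Å for O1-C5 came out 0.36 Å too short. The finished ring has C7-C2 at 1.55 Å at the product end of the path and O1-C5 at 1.42 Å.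

Lengths alone leave the bonding open, and that needs a scale. The charges are IAO charges and the bond orders are of Wiberg's kind, in the IAO basis, at B3LYP-D3(BJ)/def2-SVP. The frontier orbitals come next: the gap from the HOMO of partner A to the LUMO of partner B at B3LYP-D3(BJ)/def2-SVP, 6.4 eV, is larger than the gap from the HOMO of partner B to the LUMO of partner A at B3LYP-D3(BJ)/def2-SVP, 4.1 eV. As for charge, partner B has given up 0.06 e of charge at the transition state, and partner A has taken up 0.06 e of charge at the transition state.

The new contacts carry C7-C2 with a bond order of 0.21 at the transition state and O1-C5 with a bond order of 0.19. The partners' old double bonds have C7-O9 with a bond order of 1.43 and C2-C5 with a bond order of 1.72. On the scale of the whole path, C7-C2 stands at 17% of its change in bond order, and O1-C5 stands at 15% of its change in bond order. The two forming bonds have made 16% of their change in bond order on average, with a synchronicity of 0.94 at the transition state. At the transition state, C7-C2 and O1-C5 are about equally far along. The blind forecast that the transition state would be early holds: this is an early transition state.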